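Look at the reaction as drawn: `Nc1nc(NCc2cccc(C(F)(F)F)c2)ccc1NC(=O)OC[CH:4]=[CH2:2].C1CCC([C:1]#[N+:7][O-:5])CC1>>Nc1nc(NCc2cccc(C(F)(F)F)c2)ccc1NC(=O)OC[C@@H:4]1[CH2:2][C:1](C2CCCCC2)=[N:7][O:5]1`. What sits on the reacting atoms? C2 is the terminal methylene end of the double bond. Its neighbour C4 carries one hydrogen and a methylene group, and that methylene joins C4 to the carbamate oxygen. On the other partner, C1 carries the cyclohexyl ring and is triply bonded to N7, and N7 carries O5. N7 has a formal positive charge and O5 a formal negative one. The trifluoromethyl group and the amino groups sit several bonds away from all of these atoms.

The drawing shows a cycloaddition of a nitrile oxide to a terminal alkene.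

Which bonds have to form? C2-C1 forms, and C4-O5 forms. In the product C2-C4 is drawn as a single bond and C1-N7 as a double bond. The product holds a new five-membered ring.

What should you expect from the structures? The forecaster was given the structures, the changing bonds, the method and what was asked, and no number. The forecaster reasoned that the alkene was essentially unactivated. The forecaster argued that the barrier would come mainly from bending the nitrile oxide and pyramidalizing the alkene carbons. The forecaster reasoned that the polar nitrile oxide would cling to the amino and carbamate hydrogens of the substrate. The forecaster argued that the saddle point would only partly retain that attraction. The forecaster concluded that this would raise the barrier somewhat. The forecaster expected carbon-carbon bonding ahead of carbon-oxygen bonding, with C4-O5 the longer of the two forming bonds. Behind the geometries and energies stands OrbMol v2, which is a neural network potential. The potential aims to copy ωB97M-V/def2-TZVPD. A small network taught on related steps at the potential's target DFT level corrected geometries and energies alike.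

Now the saddle point. How long are the forming bonds there? The computed structure has a C2-C1 distance of 2.15 Å and C4-O5 at 2.27 Å at the transition state. The forecast of 2.23 Å for C2-C1 came out 0.08 Å too long. For the carbon-oxygen bond, the guess of 2.40 Å for C4-O5 turned out 0.13 Å too long. Set beside those two lengths, the computation shows C2-C1 measuring 1.51 Å at the end of the path and C4-O5 at 1.44 Å at the path's end.

GFN2-xTB gave charges and Wiberg bond orders. How much bonding do you find in the saddle point? The two forming bonds show a bond order of 0.27 for C2-C1 at the saddle and a bond order of 0.19 for C4-O5. And the bonds that the reactants bring along? Here you find a bond order of 1.70 for C2-C4 at the saddle, a bond order of 2.11 for C1-N7 and a bond order of 1.35 for N7-O5.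

How high is the climb? The scale is gas-phase electronic energy, from the complex of both partners. The calculation arrives at a barrier that comes to 21.0 kcal/mol. The blind guess of 17.0 kcal/mol for the barrier turned out 4.0 kcal/mol too low. And where does the step finish? It closes with a reaction energy of -40.4 kcal/mol from one end of the path to the other. Just one starting conformer and arrangement of the partners was followed.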